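In `O=[C:8]1N[O:3][CH2:6][CH2:1]1>>[CH2:6]=[CH2:1].O=[C:8]1N[O:3]1` C8-O3 forms, C1-C8 breaks, C6-O3 breaks and C6-C1 rises to a double bond. Sorted by what happens to the bonds, this step stands with steps that start from one molecule, from two public data sets, recomputed alike, in which likewise a carbon-oxygen bond forms, a carbon-carbon bond breaks, a carbon-oxygen bond breaks and a carbon-carbon single bond becomes a double bond. For the class it counts which bonds change and which of them share an atom, nothing else in the molecule; no member has more than 10 non-hydrogen atoms.

The reactant is a five-membered ring running C8, nitrogen, O3, C6, C1 and back to C8. C8 is the carbonyl carbon: it carries its oxygen by a double bond outside the ring and is joined to the nitrogen and to C1. The nitrogen bears one hydrogen. O3 is the ring oxygen, between the nitrogen and C6. C6 and C1 are plain methylene carbons with two hydrogens each, and the ring has no substituents on them.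

At the saddle point the reacting atoms C8, O3, C6 and C1 form a ring of four atoms.

One molecule gives two: ethylene, `[CH2:6]=[CH2:1]`, whose double bond joins the methylene carbons C6 and C1, and `O=[C:8]1N[O:3]1`, with a new three-membered ring of C8, nitrogen and O3, where O3 now bears C8 in place of C6.

On geometries from B3LYP-D3(BJ)/def2-SVP throughout: electronic energies in the gas phase, with barriers from the minimum at the reactant end of the path. From M06-2X/def2-TZVP to ωB97M-V/def2-TZVP this step's barrier goes from 89.3 kcal/mol to 87.7 kcal/mol: by -1.6 kcal/mol. For that change the class's median is -2.2 kcal/mol over 343 steps computed alike; eight of ten lie between -3.1 kcal/mol and -0.5 kcal/mol; this step lies inside that span. The barrier at M06-2X/def2-TZVP with the class's median added came within 1.7 kcal/mol of the barrier at ωB97M-V/def2-TZVP in eight of ten or more of these steps: allow for as much on a next step of the class. With nothing added this step's barriers at M06-2X/def2-TZVP and at ωB97M-V/def2-TZVP lie 1.6 kcal/mol apart; adding the median gives 87.1 kcal/mol and leaves 0.6 kcal/mol: within the allowance. This step is one of the 343 steps counted.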